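Notes to self on the four-ring closure of `C/[C:8](N)=[CH:7]/[N:5]=[C:6](\C)O` to `C[C:8]1(N)[CH:7]=[N:5][C:6]1(C)O`.

The ring in which everything happens has four atoms: C6, N5, C7 and C8. In the open chain they already sit in a row, C6 joined to N5, N5 to C7, C7 to C8. The two ends, C6 and C8, are unconnected in the reactant. C6 carries a methyl group and a hydroxyl group. C8 carries a methyl group and an amino group. C7 has only its hydrogen.

Reading the drawn structures, there are four bond changes. C6-C8 forms, and that closes the ring. C8-C7 drops to a single bond. C7-N5 rises to a double bond. C6-N5 drops to a single bond. So the two double bonds of the chain are replaced by one double bond in the middle of it plus one new single bond across the ends. Both C6 and C8 end up with four single bonds each. No atom leaves and no hydrogen moves.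

Questions to carry along the path. How high is the climb to the top? Where in the stretch of bond changes does the transition state lie? Do the four bonds change in one go or in separate phases? How far has C6-C8 come at a given point?

Conventions, so I do not mix things up when I reread this: what follows is electronic energy at B3LYP-D3(BJ)/def2-SVP in the gas phase wherever nothing else is named, with each barrier counted from the minimum at the reactant end of the path. Also, by bond order is meant the Wiberg bond order in the IAO basis.

The thing to watch is the distance between the two chain ends and how much bonding there is across it. For a point on the way up, the calculation gives that at 24% of the stretch of the path in which the bonds change the electronic energy at B3LYP-D3(BJ)/def2-SVP in the gas phase is 48.5 kcal/mol above the minimum at the reactant end of the path, with C6-C8 at 2.34 Å (bond order 0.20).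

Next question: where is the top? According to the calculation, the transition state lies at 44% of the stretch of the path in which the bonds change. On its character, judged by how far the bond changes have come, the transition state is central.

Then look at the same C6 to C8 contact on the other side of the top. The calculation gives that at 51% of the stretch of the path in which the bonds change the electronic energy at B3LYP-D3(BJ)/def2-SVP in the gas phase is 51.7 kcal/mol above the minimum at the reactant end of the path, with C6-C8 at 2.09 Å (bond order 0.51). For the new bond itself, C6-C8 is half changed at 47% of the stretch of the path in which the bonds change.

What about the sequence of the four changes? The calculation finds that along the path the bonds change in one stage.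

That leaves the height of the climb. For the path's own geometry level the calculation gives a barrier of 52.3 kcal/mol in electronic energy above the minimum at the reactant end of the path at B3LYP-D3(BJ)/def2-SVP in the gas phase. A single-point check on the same geometries gives a barrier of 51.1 kcal/mol in electronic energy above the minimum at the reactant end of the path at ωB97M-V/def2-TZVP//B3LYP-D3(BJ)/def2-SVP in the gas phase.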